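Which bonds have to be made, and which broken, in `[CH:6]#[N+:7][NH-:1].C/[CH:4]=[CH:2]/C#N>>C[C@@H:4]1[NH:1][N:7]=[CH:6][C@H:2]1C#N`? As drawn, from left to right, this step is a 1,3-dipolar cycloaddition of a nitrile imine to an alkene.

Two bonds form: C6-C2 and N1-C4. None is drawn as breaking outright. C2-C4 drops to a single bond, and C6-N7, drawn triple on the left, is drawn double on the right.

What do the reacting atoms carry? In the first molecule, C6 holds one hydrogen, N7 bears the formal positive charge, and N1 bears the formal negative charge and one hydrogen. The second molecule is a trans alkene with a methyl group and one hydrogen on C4, and a cyano group and one hydrogen on C2.

What comes out? The product is a neutral five-membered ring of C4, N1, N7, C6 and C2, with C4 and C2 drawn as stereocentres.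

Every barrier here is an electronic energy at B3LYP-D3(BJ)/def2-SVP; a solvent model enters by single points alone, on the geometries optimised in the gas phase; as its zero a barrier has the separated molecules. In the gas phase this step's barrier is 3.6 kcal/mol; in a conductor-like polarizable continuum model of acetonitrile it is 5.5 kcal/mol, and the shift is +1.9 kcal/mol. In the class as counted, 217 steps, a median shift of +2.2 kcal/mol is found, and a span of +1.4 kcal/mol to +3.0 kcal/mol for eight of ten; this step belongs to those counted and lies within that span. With a further step of the class in view, the barrier in the conductor-like model of acetonitrile is estimated as the one in the gas phase plus 2.2 kcal/mol; the margin that goes with the estimate is 0.8 kcal/mol, the farthest that the span runs from its median; the margin is as wide as the shift scatters in the class and says nothing of a model's accuracy. This step's barrier by the rule is 3.6 kcal/mol plus 2.2 kcal/mol, which is 5.8 kcal/mol; the calculation in the conductor-like model of acetonitrile gives 5.5 kcal/mol; the gap, 0.3 kcal/mol, lies inside the margin; had nothing been added, 1.9 kcal/mol would lie between the two.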